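`C[C@H:9](c1c(F)c(F)c(F)c(F)c1F)[OH:7].C1C[C:4](=[O:5])C1`

I start with the groups. C9 carries a methyl group, a pentafluorophenyl ring, the hydroxyl oxygen O7 and the hydrogen H9. O7 carries H7. C4 is the carbonyl carbon of a four-membered ring, and O5 is its oxygen.

I write the step down: `C[C@H:9](c1c(F)c(F)c(F)c(F)c1F)[OH:7].C1C[C:4](=[O:5])C1>>C[C:9](c1c(F)c(F)c(F)c(F)c1F)=[O:7].C1C[CH:4]([OH:5])C1`.

The step drawn here, read from left to right, is an uncatalysed transfer of two hydrogens from an alcohol to a carbonyl group.

I read the changes off the drawing. H9-C4 and H7-O5 form. H9-C9 and O7-H7 break. C9-O7 rises to a double bond, and C4-O5 drops to a single bond.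

Which way should the energy go? The forecaster reasoned that the new carbonyl group would gain conjugation with the ring. The forecaster thought that the pentafluorophenyl group would keep this gain modest. The forecaster argued that reducing cyclobutanone should help, because a planar carbonyl carbon would suffer more in a four-membered ring than a tetrahedral one. The forecaster concluded that the step should run downhill.

How high is the climb? The forecaster reasoned that a thermal transfer with no metal or acid would be demanding. The forecaster argued that the pentafluorophenyl group should oppose positive character developing at C9. The forecaster judged that the compact cyclobutanone carbonyl should help somewhat as a hydride acceptor.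

Now I need an energy. What follows is electronic energy at ωB97M-V/def2-TZVP on geometries from B3LYP-D3(BJ)/def2-SVP in the gas phase, with each barrier counted from the separated molecules, wherever nothing else is named.

I take the bare electronic energy and get a barrier of 31.6 kcal/mol in electronic energy above the separated molecules at ωB97M-V/def2-TZVP//B3LYP-D3(BJ)/def2-SVP in the gas phase.

On the height of the climb, the blind forecast of 38.0 kcal/mol for the barrier in electronic energy above the separated molecules at ωB97M-V/def2-TZVP//B3LYP-D3(BJ)/def2-SVP in the gas phase lies 6.4 kcal/mol over the calculated value.

I move on through the kinds of energy. Zero-point energy comes next, with a barrier of 28.8 kcal/mol in electronic energy with zero-point energy above the separated molecules at ωB97M-V/def2-TZVP//B3LYP-D3(BJ)/def2-SVP in the gas phase. Enthalpy brings a barrier of 28.1 kcal/mol in enthalpy above the separated molecules at ωB97M-V/def2-TZVP//B3LYP-D3(BJ)/def2-SVP in the gas phase. The calculation puts the next kind at a barrier of 42.5 kcal/mol in free energy (harmonic, 1 atm) above the separated molecules at ωB97M-V/def2-TZVP//B3LYP-D3(BJ)/def2-SVP in the gas phase.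

The treatment of low modes after Grimme gives each vibration an entropy between that of a harmonic oscillator and that of a free rotor, the softer the vibration the closer to the rotor, while zero-point energy and enthalpy stay harmonic.

That treatment yields a barrier of 42.7 kcal/mol in free energy (low modes after Grimme, 1 atm) above the separated molecules at ωB97M-V/def2-TZVP//B3LYP-D3(BJ)/def2-SVP in the gas phase. I switch the standard state and have a barrier of 40.6 kcal/mol in free energy (harmonic, 1 M) above the separated molecules at ωB97M-V/def2-TZVP//B3LYP-D3(BJ)/def2-SVP in the gas phase. With both choices I reach a barrier of 40.8 kcal/mol in free energy (low modes after Grimme, 1 M) above the separated molecules at ωB97M-V/def2-TZVP//B3LYP-D3(BJ)/def2-SVP in the gas phase.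

Now the starting point. So far I have counted from the separated molecules. The two partners also form a complex, and I can count from there. That zero gives a barrier of 40.8 kcal/mol in electronic energy above the complex of the two partners at ωB97M-V/def2-TZVP//B3LYP-D3(BJ)/def2-SVP in the gas phase. I stay at that zero and find a barrier of 38.5 kcal/mol in free energy (harmonic, 1 atm) above the complex of the two partners at ωB97M-V/def2-TZVP//B3LYP-D3(BJ)/def2-SVP in the gas phase.

Last, I ask where the step leads. The calculation finds a 5.0 kcal/mol reaction energy in electronic energy between the separate, relaxed molecules of the two sides at ωB97M-V/def2-TZVP//B3LYP-D3(BJ)/def2-SVP in the gas phase.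

The blind forecast of -6.0 kcal/mol for the reaction energy in electronic energy between the separate, relaxed molecules of the two sides at ωB97M-V/def2-TZVP//B3LYP-D3(BJ)/def2-SVP in the gas phase lies 11.0 kcal/mol under the calculated value.

The path has an 8.2 kcal/mol reaction energy in electronic energy between the minima at the two ends of the path at ωB97M-V/def2-TZVP//B3LYP-D3(BJ)/def2-SVP in the gas phase.

I also note an 8.1 kcal/mol reaction energy in electronic energy between the minima at the two ends of the path at B3LYP-D3(BJ)/def2-SVP in the gas phase.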